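How high is the climb in the step `COC[C@H]1[C@H](C(=O)OC)[C@@H:3]2[C:4](=O)[O:8][C@H:1]1[CH:6]=[CH:9]2>>O=[C:4]=[O:8].COC[C@H]1[C@H](C(=O)OC)[CH:3]=[CH:9][CH:6]=[CH:1]1`, and what does its transition state look like?

Good question, and we can take it slowly. Start with what the forecaster could see, and what not: the structures, the bonds that change, the level, the medium and the question, and no number of the calculation.

Read the left side first. C1 carries O8, O8 is joined to the carbonyl carbon C4, and C4 is joined to C3. That two-atom bridge spans C1 and C3. A second two-atom bridge between the same atoms is the double bond C9-C6. The third bridge is made of two saturated carbons: the one next to C1 bears the methoxymethyl group, and the one next to C3 bears the ester group.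

Now the right side. C4 and O8 stand in carbon dioxide, and the other two bridges remain as one carbocycle. That carbocycle has six ring atoms. Two bonds break, C3-C4 and C1-O8. C3-C9 rises to a double bond, C6-C1 rises to a double bond, C9-C6 drops to a single bond, and O8-C4 rises to a double bond.

The step drawn here, read from left to right, is a retro-Diels-Alder loss of carbon dioxide from the bicyclic adduct of a 2-pyrone and an alkene.

Now think along with the forecaster, who would ask how high the climb is, how long the two bonds are at the top, and where on the path that top lies. The forecaster pictured a cyclic shift of six electrons, and it expected that shift to ease the barrier. The forecaster reasoned that a product as stable as carbon dioxide should ease it further. The forecaster expected C1-O8 and C3-C4 both to be stretched well beyond their equilibrium lengths at the transition state, and it guessed a figure for each. The forecaster concluded that extensions of that kind would make the transition state central.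

Now to the calculation, one thing at a time.

What follows is electronic energy at ωB97M-V/def2-TZVP on geometries from B3LYP-D3(BJ)/def2-SVP in the gas phase wherever nothing else is named, with each barrier counted from the reactant at its lowest located minimum.

The two ends of the step are related by a reaction energy of -1.8 kcal/mol in electronic energy between the separate, relaxed molecules of the two sides at ωB97M-V/def2-TZVP//B3LYP-D3(BJ)/def2-SVP in the gas phase. The height of the climb comes next. Keeping the structures of the saddle point and of the minima on both sides as B3LYP-D3(BJ)/def2-SVP gave them, the barrier in electronic energy above the reactant at its lowest located minimum in the gas phase is 32.3 kcal/mol at B3LYP-D3(BJ)/def2-SVP, 32.3 kcal/mol at B3LYP/6-31G(d), 40.1 kcal/mol at M06-2X/def2-TZVP, 37.7 kcal/mol at PBE0-D3(BJ)/def2-SVP and 39.6 kcal/mol at ωB97M-V/def2-TZVP. The blind forecast of 32.0 kcal/mol for the barrier in electronic energy above the reactant at its lowest located minimum at ωB97M-V/def2-TZVP//B3LYP-D3(BJ)/def2-SVP in the gas phase came out 7.6 kcal/mol too low. A continuum around the molecule is worth a look as well: going from the gas phase to the SMD (solvation model based on density) continuum model of acetonitrile at B3LYP-D3(BJ)/def2-SVP, in electronic energy, lowers the barrier, counted from the reactant at its lowest located minimum, by 2.5 kcal/mol.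

Let us go up to the top and look at the structure there. The saddle point has a single imaginary frequency of 491i cm-1. C3-C4 makes up 61% of the stretching of the two breaking bonds in the imaginary mode, and C1-O8 makes up 39% of the stretching of the two breaking bonds in the imaginary mode.

Take the carbon-carbon bond, with a C3-C4 distance of 1.53 Å at the reactant end of the path and a C3-C4 distance of 1.77 Å at the transition state. The forecast of 2.20 Å for C3-C4 came out 0.43 Å too long. On the oxygen side of the bridge, the structures have a C1-O8 distance of 1.45 Å at the reactant end of the path and a C1-O8 distance of 2.20 Å at the transition state. The forecast of 2.10 Å for C1-O8 came out 0.10 Å too short, which counts as a hit.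

Lengths are one ruler, and there is a second one. By bond order is meant the Wiberg bond order in the IAO basis, by charge the IAO charge, at B3LYP-D3(BJ)/def2-SVP. The two breaking bonds have C3-C4 with a bond order of 0.61 at the transition state and C1-O8 with a bond order of 0.27. In the ring, the saddle point has C3-C9 with a bond order of 1.25 and C6-C1 with a bond order of 1.42, beside C9-C6 with a bond order of 1.46. The unit that leaves has O8-C4 with a bond order of 1.51.

The atoms of the carbon-oxygen bond deserve a glance too. The oxygen atom has a charge of -0.34 e on O8 at the reactant end of the path and a charge of -0.44 e on O8 at the transition state. Its carbon partner has a charge of 0.08 e on C1 at the reactant end of the path and a charge of 0.06 e on C1 at the transition state.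

The sequence along the path is our next concern. Along the path the bonds change in one stage, and along the path C1-O8 changes before C3-C4. The saddle point has a synchronicity of 0.66 at the transition state.

The final question is where the top lies. C3-C4 has covered 35% of the way to its product bond order at the transition state, and C1-O8 has covered 70% of the way to its product bond order. On average the two breaking bonds stand at 53% of their change in bond order. The blind forecast that the transition state would be central holds: the transition state is central.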